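Two bonds to settle in `c1c2[C@@](C[N:9](Cc2sc1C)C)(C)c1ccc(cc1)Br.[CH2:5](C=C)[Br:1]>>C=C[CH2:5][N@@+:9]1(C)Cc2sc(C)cc2[C@@](C)(c2ccc(Br)cc2)C1.[Br-:1]`: N9-C5 forms and C5-Br1 breaks. I read the structures. N9 is the ring nitrogen of the substrate, with a methyl group and two ring methylene carbons on it. That makes three carbon neighbours. C5 is the methylene carbon of the allyl bromide, bonded to Br1 and to the vinyl group. On the right, N9 has four carbon neighbours and a formal positive charge, and Br1 stands alone as bromide. The vinyl double bond is drawn the same on both sides. So is the bromine on the aryl ring. The change drawn is a substitution of halide by a tertiary amine. One saddle point lies between the two sides. How high is it? In which kind of energy do I quote it? From which zero do I count it?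

I commit to a convention now: gas-phase electronic energy is meant, counted from the isolated molecules, where nothing else is named. The origin of energies and geometries is OrbMol v2 (a neural network potential). I begin with the bare electronic energy. The computation finds a barrier of 23.7 kcal/mol in electronic energy above the isolated molecules. I write that down and move on. The barrier is that of a single starting conformer.

Free energy is next, with its low modes treated after Grimme. In that treatment each vibration's entropy lies between that of a harmonic oscillator and that of a free rotor, the softer the vibration the closer to the rotor, while zero-point energy and enthalpy stay harmonic. The barrier counted from the separated molecules goes up by 15.0 kcal/mol as free energy (low modes after Grimme, 1 atm and 298 K) is used instead of electronic energy. The saddle point then stands at a barrier of 38.7 kcal/mol in free energy above the separate molecules.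

Now the other question, the zero. The reactant side also has a minimum of its own, with both molecules in one structure. From the two partners' complex the electronic barrier is 8.0 kcal/mol higher than from the isolated molecules. For this zero I note a barrier of 31.7 kcal/mol in electronic energy above the partners' complex. Turning to free energy, I note a barrier of 32.9 kcal/mol in free energy above the two partners' complex. The potential was fitted to ωB97M-V/def2-TZVPD.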